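`[F:1][C:3][F:4].CC(=O)OCC(C)(C)[C:8]#[CH:6]`

Which bonds have to be made and which broken, and between which atoms? Follow C3, C6 and C8 through the reaction as drawn: `[F:1][C:3][F:4].CC(=O)OCC(C)(C)[C:8]#[CH:6]>>CC(=O)OCC(C)(C)[C:8]1=[CH:6][C@@:3]1([F:1])[F:4]`. As drawn, from left to right, this step is an addition of a singlet carbene to an alkyne (a cyclopropene forms). Two bonds form, C3-C6 and C3-C8, and no bond is drawn as breaking. What is the one molecule? It is difluorocarbene, a single carbon, C3, that carries F1 and F4 and nothing else, with no formal charge drawn on it. And its partner? It is a terminal alkyne. C6 bears one hydrogen, and C8 bears a carbon that carries two methyl groups and a methylene group. That methylene group is joined through an oxygen to an acetyl group, and this end of the molecule is an acetate ester. What is new in the product? You now have a three-membered ring of C3, C6 and C8. C6-C8, a triple bond in the alkyne, is a double bond in that ring, and C3 bears its two fluorines and two ring bonds.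

One level throughout, B3LYP-D3(BJ)/def2-SVP, gas phase, geometries and harmonic frequencies included; in this class two molecules meet at the saddle point; each barrier is taken from the separated molecules. At absolute zero the vibrations still hold energy, the zero-point energy; its change up to the saddle point corrects the electronic barrier. +0.6 kcal/mol: that is the correction of this step, whose barrier is 4.7 kcal/mol in electronic energy and 5.3 kcal/mol with zero-point energy. Four in five of 94 counted steps of the class show a correction from +0.6 kcal/mol to +0.9 kcal/mol, median +0.8 kcal/mol; this step's correction lies at the lower end of that range. For a further step of the class: its electronic barrier plus 0.8 kcal/mol, margin 0.2 kcal/mol: enough in at least four of five counted steps. Tried on this step: 4.7 kcal/mol and 0.8 kcal/mol add up to 5.5 kcal/mol; the calculation gives 5.3 kcal/mol: 0.2 kcal/mol off, inside the margin.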